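The forecaster could see the drawn structures, the list of bonds that change, the method and the medium; no length, no energy and no bond order of the calculation was at hand. The reactant is `[H]/N=[C:9](\[N:1]=C)[NH:3][C:4]#N`. Its central carbon C9 bears three nitrogen atoms: an imino nitrogen with one hydrogen, N1 with its methylene group, and N3, which carries a hydrogen and the cyano carbon C4. The products are `C=[N:1][C:4]#N` and `N=[C:9]=[NH:3]`. To get from one side to the other, the cyano group has to move from N3 to N1. The bond N1-C4 forms, N3-C4 breaks and C9-N1 breaks, and the molecule falls into two fragments. The reacting atoms C9, N1, C4 and N3 make up a ring of four atoms at the transition state.

From these structures the forecaster reasoned that a shift through four centres should be costly. It argued that two sigma bonds would break while only one would form, and that a new pi bond in the fragment around C9 would supply the rest of the compensation. The forecaster thought that the cyano group should migrate more readily than an alkyl group would, because its linear pi system could bend and accept the lone pair of N1 while releasing N3. The barrier was guessed by weighing this cost against this help. For the geometry, the forecaster expected C9-N1 to be well stretched from its conjugated single-bond length. It expected N3-C4 to be somewhat less elongated, because this bond would start shorter and would be replaced by N1-C4 within a tight ring. The forecaster reasoned that splitting a conjugated molecule into two small ones should cost energy, and that this cost and the amount of bond breaking should push the saddle point toward the products.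

The optimised saddle point comes next, beginning with the bond from the cyano carbon to its old nitrogen. The path starts with an N3-C4 distance of 1.34 Å at the reactant end of the path, and the saddle point has an N3-C4 distance of 1.95 Å at the transition state. The forecast of 1.72 Å for N3-C4 came out 0.23 Å too short. The bond between the central carbon and the nitrogen that receives the cyano group begins as a C9-N1 distance of 1.40 Å at the reactant end of the path and stands as a C9-N1 distance of 1.55 Å at the transition state. On this length, the forecast of 1.90 Å for C9-N1 came out 0.35 Å too long. The new bond shows an N1-C4 distance of 1.41 Å, against an N1-C4 distance of 1.34 Å at the product end of the path. The motion across the saddle point belongs to a single imaginary frequency of 281i cm-1, and N3-C4 makes up 94% of the stretching of the three forming and breaking bonds in the imaginary mode.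

How far has each bond come? For what follows, charges are IAO charges and bond orders are Wiberg bond orders in the IAO basis, at B3LYP-D3(BJ)/def2-SVP. In this measure N1-C4 has covered 80% of the way to its product bond order at the transition state, and N3-C4 has covered 71% of the way to its product bond order. For the third bond, C9-N1 has covered 29% of the way to its product bond order. As for the sequence, along the path C9-N1 lags behind N1-C4, and along the path C9-N1 lags behind N3-C4. On average the three forming and breaking bonds stand at 60% of their change in bond order at the transition state. Regarding the place of the saddle point between the two ends, the blind forecast that the transition state would be late does not hold: the saddle point is central.

The height of the saddle point remains. One convention applies: unless something else is named, an energy here is an electronic energy at ωB97M-V/def2-TZVP on geometries from B3LYP-D3(BJ)/def2-SVP in the gas phase, and a barrier is counted from the minimum at the reactant end of the path. The other functional of triple-zeta quality yields a barrier of 60.3 kcal/mol in electronic energy above the minimum at the reactant end of the path at M06-2X/def2-TZVP//B3LYP-D3(BJ)/def2-SVP in the gas phase. The step as a whole has a reaction energy in electronic energy between the minima at the two ends of the path at ωB97M-V/def2-TZVP//B3LYP-D3(BJ)/def2-SVP in the gas phase that comes to 16.1 kcal/mol. The calculation finds a barrier of 60.1 kcal/mol in electronic energy above the minimum at the reactant end of the path at ωB97M-V/def2-TZVP//B3LYP-D3(BJ)/def2-SVP in the gas phase. The blind forecast of 42.0 kcal/mol for the barrier in electronic energy above the minimum at the reactant end of the path at ωB97M-V/def2-TZVP//B3LYP-D3(BJ)/def2-SVP in the gas phase came out 18.1 kcal/mol too low.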